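On its positively charged sulfur the reactant carries a methyl group, a tert-butyl group and a negatively charged carbon bearing a cyclopropyl group: `C[S@+:4]([CH-:6]C1CC1)[C:8](C)(C)[CH3:5]>>C[S:4][CH2:6]C1CC1.C[C:8](C)=[CH2:5]`. As drawn, from left to right, this step is an alpha',beta elimination of a free sulfonium ylide over five centres, the ylide carbon taking the beta hydrogen, giving an alkene and a sulfide.

The left side is one molecule, the ylide `C[S@+:4]([CH-:6]C1CC1)[C:8](C)(C)[CH3:5]`. S4 holds the formal plus charge, and C6, directly bonded to it, holds the formal minus charge. C6 bears the cyclopropyl group. C8 is the quaternary carbon of the tert-butyl group, attached to S4, and C5 is one of the three methyl carbons on C8. H5 is one of the three hydrogens on C5. On the left, the atoms H5, C5, C8, S4 and C6 make an open chain in that order, and the new bond joins its two ends.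

The right side is two molecules. The sulfide `C[S:4][CH2:6]C1CC1` is neutral, and C6 in it is a methylene carbon. The alkene `[CH2:5]=[C:8](C)C` is isobutene, with C5 as its methylene end.

Two bonds break and one forms. H5-C6 is the new bond, while H5-C5 and C8-S4 are gone. C5-C8 rises to a double bond. The product side carries no formal charges.

The class is one in which one molecule becomes two; energies, geometries and harmonic frequencies alike come from B3LYP-D3(BJ)/def2-SVP, gas phase; both reaction energies are taken between the separate, relaxed molecules of the two sides, the reactant side's energy being taken off the product side's; 298.15 K, every species an ideal gas at 1 atm. The correction of this step is -13.4 kcal/mol: its reaction energy is -31.1 kcal/mol in electronic energy and -44.5 kcal/mol in free energy. By itself the entropy term is -12.5 kcal/mol: each of the two products has translation and rotation of its own, where the one reactant had a single share; the rest of the correction, -0.9 kcal/mol, is zero-point energy and thermal enthalpy. Taking every class together, over 8,144 computed steps in which one molecule becomes two, none larger than 24 non-hydrogen atoms, -15.1 kcal/mol is the median correction, and from -17.1 kcal/mol to -13.3 kcal/mol lie four in five; for a step whose class is not counted, that gives: electronic reaction energy less 15.1 kcal/mol, margin 2.0 kcal/mol. That margin comes from the steps counted, most of which lose a small molecule, and does not hold for every class: many steps that split a molecule take off about 18 kcal/mol. Within the class, over 50 counted steps, the correction has its median at -12.9 kcal/mol; -13.6 kcal/mol to -11.8 kcal/mol holds four of five; the step told here stands inside that range. To estimate the reaction energy in free energy of a further step of this class, take 12.9 kcal/mol off its electronic reaction energy and allow 1.1 kcal/mol, that range's farthest reach from its median; neither margin says how accurate a reaction energy is at this level: each measures the spread of the correction. On this step, by the count of molecules alone, -31.1 kcal/mol less 15.1 kcal/mol gives -46.2 kcal/mol, 1.7 kcal/mol from the computed -44.5 kcal/mol: inside the count's margin of 2.0 kcal/mol. Worked with the class's median, -31.1 kcal/mol less 12.9 kcal/mol comes to -44.0 kcal/mol, 0.5 kcal/mol from the computed -44.5 kcal/mol, inside the class's margin of 1.1 kcal/mol; of the two the class's rule lands nearer.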